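You want the bonds that have to be made and broken, and you read them off the reaction as drawn: `C/[CH:4]=[CH:8]/[CH:1]=[CH2:3].CC(=O)OC[CH:6]=[O:2]>>CC(=O)OC[C@H:6]1[CH2:3][CH:1]=[CH:8][C@@H:4](C)[O:2]1`. Do you see them? C3-C6 forms and C4-O2 forms. C3-C1 drops to a single bond, C8-C4 drops to a single bond and C6-O2 drops to a single bond, while C1-C8 rises to a double bond. C4 carries the methyl group, C6 carries the acetoxymethyl group, and C3, C1, C8, C4, O2 and C6 end up in a ring of six atoms in the product.

As drawn, from left to right, this step is a hetero-Diels-Alder reaction of a diene with a heterodienophile.

Where does the geometry come from? The saddle point and the minima on both sides were optimised at B3LYP-D3(BJ)/def2-SVP in the gas phase. At the saddle point the reacting atoms form a ring of six atoms, and the arrangement is endo. Every other level you meet today is a single point on those structures. How high is the barrier, then, and how far does the number differ from level to level?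

One convention comes in here: unless something else is named, an energy here is an electronic energy at B3LYP-D3(BJ)/def2-SVP in the gas phase and a barrier is counted from the separated molecules. What does the climb come to? The calculation arrives at a barrier of 14.4 kcal/mol at B3LYP-D3(BJ)/def2-SVP in the gas phase, in electronic energy, above the separated molecules.

Now the other levels, one after another. The series opens with a barrier of 22.1 kcal/mol at B3LYP/6-31G(d)//B3LYP-D3(BJ)/def2-SVP in the gas phase, in electronic energy, above the separated molecules. Next comes a barrier of 22.9 kcal/mol at B3LYP/def2-SVP//B3LYP-D3(BJ)/def2-SVP in the gas phase, in electronic energy, above the separated molecules. The third entry is a barrier of 13.6 kcal/mol at B3LYP-D3(BJ)/6-31G(d)//B3LYP-D3(BJ)/def2-SVP in the gas phase, in electronic energy, above the separated molecules. A different functional enters with a barrier of 12.7 kcal/mol at PBE0-D3(BJ)/def2-SVP//B3LYP-D3(BJ)/def2-SVP in the gas phase, in electronic energy, above the separated molecules. The series closes with a barrier of 17.7 kcal/mol at ωB97X-D/def2-SVP//B3LYP-D3(BJ)/def2-SVP in the gas phase, in electronic energy, above the separated molecules.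

And the two ends of the step? The geometry's own level gives a -28.4 kcal/mol reaction energy at B3LYP-D3(BJ)/def2-SVP in the gas phase, in electronic energy, between the separate, relaxed molecules of the two sides. The series opens with a -22.4 kcal/mol reaction energy at B3LYP/6-31G(d)//B3LYP-D3(BJ)/def2-SVP in the gas phase, in electronic energy, between the separate, relaxed molecules of the two sides. Next comes a -22.1 kcal/mol reaction energy at B3LYP/def2-SVP//B3LYP-D3(BJ)/def2-SVP in the gas phase, in electronic energy, between the separate, relaxed molecules of the two sides. The third entry is a -28.7 kcal/mol reaction energy at B3LYP-D3(BJ)/6-31G(d)//B3LYP-D3(BJ)/def2-SVP in the gas phase, in electronic energy, between the separate, relaxed molecules of the two sides. Then you have a -36.6 kcal/mol reaction energy at PBE0-D3(BJ)/def2-SVP//B3LYP-D3(BJ)/def2-SVP in the gas phase, in electronic energy, between the separate, relaxed molecules of the two sides. The series closes with a -34.1 kcal/mol reaction energy at ωB97X-D/def2-SVP//B3LYP-D3(BJ)/def2-SVP in the gas phase, in electronic energy, between the separate, relaxed molecules of the two sides.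

Back to the barrier: how large is each shift against the geometry's own level? Take the same order. From B3LYP-D3(BJ)/def2-SVP to B3LYP/6-31G(d)//B3LYP-D3(BJ)/def2-SVP the barrier, counted from the separated molecules, rises by 7.7 kcal/mol; both barriers are in electronic energy in the gas phase.

What does the dispersion term do? At B3LYP-D3(BJ)/def2-SVP, in electronic energy, the D3(BJ) dispersion term lowers the barrier, counted from the separated molecules, by 8.5 kcal/mol.

And the remaining levels? From B3LYP-D3(BJ)/def2-SVP to B3LYP-D3(BJ)/6-31G(d)//B3LYP-D3(BJ)/def2-SVP the barrier, counted from the separated molecules, moves by 0.8 kcal/mol: the two values count as about the same; both barriers are in electronic energy in the gas phase. Now the next one: from B3LYP-D3(BJ)/def2-SVP to PBE0-D3(BJ)/def2-SVP//B3LYP-D3(BJ)/def2-SVP the barrier, counted from the separated molecules, falls by 1.7 kcal/mol; both barriers are in electronic energy in the gas phase. The series closes here: from B3LYP-D3(BJ)/def2-SVP to ωB97X-D/def2-SVP//B3LYP-D3(BJ)/def2-SVP the barrier, counted from the separated molecules, rises by 3.3 kcal/mol; both barriers are in electronic energy in the gas phase.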